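`CC(C)(C)[C:6]1=[CH:10][CH2:3][CH:11]=[CH:8][CH2:1]1>>CC(C)(C)[c:6]1[cH:10][cH:3][cH:11][cH:8][cH:1]1.[H][H]`

`F[C:6]1=[CH:10][CH2:3][CH:11]=[CH:8][CH2:1]1>>F[c:6]1[cH:10][cH:3][cH:11][cH:8][cH:1]1.[H][H]`

The two reactions shown share their class: either one, taken from left to right as drawn, is a loss of dihydrogen from a cyclohexa-1,4-diene to an arene.

Both reactions start from the same six-membered carbon ring and end in a benzene ring, and both make the same small molecule. On the left of each stands a single molecule: the ring with two double bonds, C10-C6 and C8-C11, and two ring methylene carbons, C1 and C3, opposite each other in the ring. On the right stand two molecules: the substituted benzene and dihydrogen. The bond changes are the same in the tert-butyl member and the fluoro member. H3-H1 forms, a bond that the left-hand side does not have. H3-C3 and C1-H1 break, so C3 and C1 each give up one of their two hydrogens and stand on the right as ring carbons with one hydrogen each. In the ring, C3-C10, C3-C11, C6-C1 and C1-C8 are single on the left and gain double-bond character on the right, while C10-C6 and C8-C11 are double on the left and belong to the benzene ring on the right. One group differs: the tert-butyl member carries a tert-butyl group on C6, the fluoro member a fluorine atom. On both sides the group stands on C6. C6 bears no hydrogen on either side; it stands next to C1, and C10 lies between it and C3.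

For both members the reaction energy is taken between the separate, relaxed molecules of the two sides, right-hand side less left-hand side; at neither level is a structure relaxed again: reactants and products stand as optimised at B3LYP-D3(BJ)/def2-SVP; neither the kind of energy nor the medium changes: each number is an electronic reaction energy in the gas phase; lower means more negative or less positive, and a lower member is named only where the two differ by more than 1.0 kcal/mol.

At M06-2X/def2-TZVP the tert-butyl member shows a reaction energy of -0.6 kcal/mol, the fluoro member one of 1.1 kcal/mol; the tert-butyl member's reaction energy is the lower of the two, by 1.7 kcal/mol.

At ωB97M-V/def2-TZVP, 0.8 kcal/mol is computed as the reaction energy of the tert-butyl member, 2.4 kcal/mol as that of the fluoro member: a difference of 1.6 kcal/mol, and the tert-butyl member lies lower.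

The difference, the fluoro member's reaction energy less the tert-butyl member's, is what a formal exchange would cost or give: the fluoro member's reaction forwards together with the tert-butyl member's backwards.

On going from M06-2X/def2-TZVP to ωB97M-V/def2-TZVP the reaction energy of the tert-butyl member shifts by +1.4 kcal/mol, the one of the fluoro member by +1.3 kcal/mol; that takes the difference from +1.7 kcal/mol to +1.6 kcal/mol: a change of 0.1 kcal/mol.

For 107 counted pairs from 71 reactions of the class, by size, reaction energies shift by 1.5 kcal/mol in the median and differences change by 0.1 kcal/mol; eight in ten differences change by no more than 0.2 kcal/mol; 45 pairs can be ranked at M06-2X/def2-TZVP, and at ωB97M-V/def2-TZVP the ranking is unchanged in 43, reversed in none and lost, as too close, in 2; this pair is one of the pairs counted for the class.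

If a pair is a new one of this class, the difference at M06-2X/def2-TZVP is kept as the estimate at ωB97M-V/def2-TZVP, with 0.2 kcal/mol either way covering eight cases out of ten; of the 45 ranked pairs the ranking survives in 43; for a single reaction energy the median shift is 1.5 kcal/mol: at least twice a difference's 0.1 kcal/mol; agreement between the two settings is counted; the accuracy of either level is a separate matter.

The rule, applied to this pair, misses by 0.1 kcal/mol, within the 0.2 kcal/mol allowed; and the tert-butyl member keeps the lower reaction energy from M06-2X/def2-TZVP to ωB97M-V/def2-TZVP.

How often such an estimate holds was counted on some computed cases of the class; for further cases it may hold less often.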